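Look at what sits on the reacting atoms in this reaction: `Brc1ccc([C:5]#[CH:3])cc1.C[S:9][OH:7]>>C[S@@:9](/[CH:3]=[CH:5]/c1ccc(Br)cc1)=[O:7]`. As drawn, from left to right, this step is a syn addition of a sulfenic acid to an alkyne over five centres, giving the vinyl sulfoxide. What do you have on the left? The alkyne `[CH:3]#[C:5]c1ccc(Br)cc1` is terminal: C3 carries a hydrogen, and C5 carries a benzene ring with a bromine para to the alkyne. In the sulfenic acid `C[S:9][OH:7]`, S9 carries a methyl group and O7, and O7 carries H7. Which bonds change? Two bonds form and one breaks: O7-H7 breaks, C5-H7 forms at the inner alkyne carbon, and C3-S9 forms at the terminal carbon. C5-C3 is drawn as a triple bond on the left and as a double bond on the right. What is new in the product `C[S@:9](=[O:7])/[CH:3]=[CH:5]/c1ccc(Br)cc1`? C3 now bears S9 beside its hydrogen, C5 bears the former H7 beside the ring, and S9 is double-bonded to O7. S9 and the ring are drawn trans across the new double bond.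

The geometries come from B3LYP-D3(BJ)/def2-SVP; the barriers, electronic energies in the gas phase, count from the separated molecules. At M06-2X/def2-TZVP this step's barrier is 15.3 kcal/mol, at ωB97M-V/def2-TZVP 14.7 kcal/mol: a move by -0.6 kcal/mol. The median move among 338 steps of its class computed alike is -0.6 kcal/mol; between -1.1 kcal/mol and -0.3 kcal/mol fall eight of ten moves: this step lies inside that span. The barrier at ωB97M-V/def2-TZVP of a next step computed alike is estimated by its barrier at M06-2X/def2-TZVP with the class's median added, give or take 0.5 kcal/mol: in eight of ten cases or more a counted step stayed within the allowance. With nothing added this step's barriers at M06-2X/def2-TZVP and at ωB97M-V/def2-TZVP lie 0.6 kcal/mol apart; the class's median added gives a sum of 14.7 kcal/mol, 0.0 kcal/mol away: within the allowance. This step belongs to the 338 steps counted.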